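`Clc1ccc(CC[S@H+:7][SiH2-:8])cc1`

The bonds to watch are Si8-H7 and S7-H7, and here they stand in the drawing: `Clc1ccc(CC[S@H+:7][SiH2-:8])cc1>>Clc1ccc(CC[S:7][SiH3:8])cc1`. The step drawn here, read from left to right, is a shift of a hydrogen from sulfur to silicon in the Lewis adduct of a silylene with a single thiol molecule, the second half of the insertion into the S-H bond, computed in the gas phase. What do you have on the left? You have one molecule in which S7 carries three bonds, to H7, to Si8 and to a carbon of a two-carbon chain, and bears a formal positive charge. Si8 bears the formal negative charge, and it has two hydrogens of its own beside its bond to S7. Where does the chain lead? Its two methylene groups end on a benzene ring, and a chlorine stands para to the chain on that ring. And what happens between the two sides? Si8-H7 forms and S7-H7 breaks, as H7 passes from S7 to Si8. The product has no formal charges. In it, S7 has two bonds, one to Si8 and one to carbon, while Si8 has four, to S7, to the former H7 and to its two other hydrogens. Nothing was optimised in a solvent model: the gas-phase geometries are kept, and the energy in such a model is computed on them as they are; as its zero a barrier has the reactant at its lowest located minimum; all barriers rest on electronic energies from B3LYP-D3(BJ)/def2-SVP. This step has a barrier of 14.8 kcal/mol in the gas phase and one of 19.0 kcal/mol in a conductor-like polarizable continuum model of acetonitrile, and the shift is +4.2 kcal/mol. Taking the 141 counted steps of the class together, the shifts centre on a median of +3.7 kcal/mol, with eight of ten inside +2.8 kcal/mol to +4.6 kcal/mol; this step is not one of the counted; it lies within that span. If a further step of this class is in question, the barrier in the conductor-like model of acetonitrile is estimated as the one in the gas phase plus 3.7 kcal/mol, the margin being 0.9 kcal/mol, the farthest that the span runs from its median; no error of a continuum model is in that margin, only the spread of the shift. For the step at hand, 14.8 kcal/mol plus 3.7 kcal/mol gives 18.5 kcal/mol; in the conductor-like model of acetonitrile the calculation finds 19.0 kcal/mol; the gap, 0.5 kcal/mol, lies inside the margin; had nothing been added, 4.2 kcal/mol would lie between the two.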